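`F[C:9]([CH:4]=[CH2:2])=[CH2:8].O=C1C=C(Br)C(=O)[CH:6]=[CH:5]1`

The question is how the barrier of one cycloaddition changes with the group on C9 of the diene, and what else changes from member to member.

In the fluoro member the diene is `F[C:9]([CH:4]=[CH2:2])=[CH2:8]`: C9 carries the fluorine and stands between the methylene end C8 and C4, and C4 carries the other methylene end, C2. The partner is `O=C1C=C(Br)C(=O)[CH:6]=[CH:5]1`. Its C5 and C6 are ring carbons that each bear one hydrogen, each is bonded to a carbonyl carbon, and the bromine sits on the other carbon-carbon double bond of the ring.

The reaction as drawn is `F[C:9]([CH:4]=[CH2:2])=[CH2:8].O=C1C=C(Br)C(=O)[CH:6]=[CH:5]1>>O=C1C=C(Br)C(=O)[C@@H:6]2[CH2:2][CH:4]=[C:9](F)[CH2:8][C@H:5]12`. Two bonds form, C2-C6 and C8-C5, and a new ring of six atoms closes through C2, C4, C9, C8, C5 and C6. In that ring C4-C9 rises to a double bond, while C2-C4, C9-C8 and C6-C5 each drop to a single bond.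

The members differ in the group on C9 alone. The methyl member uses `[CH2:2]=[CH:4][C:9](=[CH2:8])C`, the chloro member `[CH2:2]=[CH:4][C:9](=[CH2:8])Cl` and the trifluoromethyl member `[CH2:2]=[CH:4][C:9](=[CH2:8])C(F)(F)F`. Fluoro and chloro place a halogen atom on C9, while methyl and trifluoromethyl place a carbon there. In every member C9 is directly bonded to the reacting end C8.

From the structures alone, the forecaster reasoned that the quinone would be a strongly electron-poor partner. The forecaster reasoned that the barrier would depend mainly on how electron-rich the diene would be. A donor on C9 should lower the barrier, and an acceptor should raise it. The methyl group should give the most nucleophilic diene and the lowest barrier. The forecaster thought that inductive pull and lone-pair donation would roughly offset in the fluoro group. The forecaster judged that the chloro group would donate less and would sit slightly above fluoro. The trifluoromethyl group should withdraw strongly with nothing to compensate, and it should give the highest barrier by a clear margin.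

The barriers come next. For the energies, unless something else is named, an energy here is an electronic energy at ωB97M-V/def2-TZVP on geometries from B3LYP-D3(BJ)/def2-SVP in the gas phase, and a barrier is counted from the separated molecules. The blind forecast that the barriers would rise in the order the methyl member, the fluoro member, the chloro member and the trifluoromethyl member does not hold: in rising order of the barrier in electronic energy above the separated molecules at ωB97M-V/def2-TZVP//B3LYP-D3(BJ)/def2-SVP in the gas phase: the methyl member, 11.7 kcal/mol, and the trifluoromethyl member, 11.7 kcal/mol, about the same; the chloro member, 13.0 kcal/mol; the fluoro member, 14.2 kcal/mol. The calculation finds a range of 2.5 kcal/mol between the lowest and the highest value of the barrier in electronic energy above the separated molecules at ωB97M-V/def2-TZVP//B3LYP-D3(BJ)/def2-SVP in the gas phase in the series.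

What does the reaction energy do from member to member? Taking these energies in turn, in rising order of the reaction energy in electronic energy between the separate, relaxed molecules of the two sides at ωB97M-V/def2-TZVP//B3LYP-D3(BJ)/def2-SVP in the gas phase: the trifluoromethyl member, -47.7 kcal/mol; the methyl member, -46.0 kcal/mol, and the chloro member, -45.9 kcal/mol, and the fluoro member, -45.1 kcal/mol, about the same.

How far have the two new bonds come at the transition state? The bond orders are of Wiberg's kind, in the IAO basis, at B3LYP-D3(BJ)/def2-SVP. The transition state is early in all four members. The two forming bonds have made 35% of their change in bond order on average at the transition state of the fluoro member, and the two forming bonds have made 33% of their change in bond order on average at the transition state of the methyl member. The two forming bonds have made 34% of their change in bond order on average at the transition state of the chloro member, and the two forming bonds have made 34% of their change in bond order on average at the transition state of the trifluoromethyl member.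

One forming distance comes next. The optimised structures have C8-C5 measuring 2.20 Å at the transition state of the fluoro member, C8-C5 measuring 2.20 Å at the transition state of the methyl member and C8-C5 measuring 2.21 Å at the transition state of the chloro member. The fourth structure has C8-C5 measuring 2.23 Å at the transition state of the trifluoromethyl member.

How evenly do the two bonds change? The computed values are a synchronicity of 0.93 at the transition state of the fluoro member, a synchronicity of 0.93 at the transition state of the methyl member and a synchronicity of 0.93 at the transition state of the chloro member. Beside them stands a synchronicity of 0.95 at the transition state of the trifluoromethyl member. C8-C5 and C2-C6 are about equally far along at the transition state of the methyl member, and C8-C5 and C2-C6 are about equally far along at the transition state of the trifluoromethyl member.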